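`[CH3:1][c:5]1nn([cH:6][c:4]1-[c:7]1[c:9](cc(CNC(Nc2cc(Cl)cc(Cl)c2)=O)n[cH:8]1)[CH3:2])C`

The part that moves is the bond C7-C4, which ties a five-membered ring holding two adjacent nitrogens to a six-membered ring holding one nitrogen.

`[CH3:1][c:5]1nn([cH:6][c:4]1-[c:7]1[c:9](cc(CNC(Nc2cc(Cl)cc(Cl)c2)=O)n[cH:8]1)[CH3:2])C`

What happens here is a rotation around the bond linking two aromatic rings, by way of the flat form. The rest of the drawing hangs off these rings: a methyl group on a nitrogen of the five-membered ring, and on the six-membered ring a methylene arm running through a urea to a dichlorophenyl group. OrbMol v2 (a neural network potential) gave the structures and energies. Now look at what meets what as the rings pass each other. Of the four atoms beside the axis, C5 bears a methyl group, C6 bears a hydrogen, C9 bears a methyl group and C8 bears a hydrogen. In the flat form C9 lines up with C6, and C8 with C5.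

Before any numbers came back, a blind forecast was made from the drawing and the motion alone. The forecaster judged the flat form computed here the kinder of the two possible ones, as the methyls lay on opposite sides and neither met the other. It reasoned that the methyl on C9 pushed against H6 and the methyl on C5 pushed against H8, which squeezed a pair of methyl-to-hydrogen contacts at once. It held that the five-membered ring splayed its outer substituents away from the bond, relieving those contacts compared with a pair of six-membered rings, and that the bond and ring angles could bend a little to spread the load. It also counted on conjugation between the electron-rich five-membered ring and the electron-poor six-membered ring to give a little energy back in the flat form, and it took H8, somewhat acidic beside the ring nitrogen, to be a cheaper contact. The distant urea arm and dichlorophenyl group it set aside as conformational noise. At the start it pictured the rings strongly twisted yet short of a right angle, held there by conjugation, and it settled on a modest barrier.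

Here is what the calculation gave. The potential stands in for ωB97M-V/def2-TZVPD. Start with the geometry. The twist about C7-C4 moves from about 50° in the first minimum to 0° at the saddle and to about 50° in the second minimum. On the twist at the start the forecaster named 58°, which is about 8° too wide. The dihedral angle C9-C7-C4-C5 is 180° at the saddle point. Now the contacts. On the edge where C9 faces C6, the closest contact at the transition state is H2···H6 at 2.11 Å. Where C8 passes C5, H8···H1 closes to 2.10 Å at the transition state. Two framework values complete the geometry. The angle C7-C4-C6 is 129° in the first minimum, 128° at the transition state and 129° in the second minimum. At the saddle point C7-C4 comes to 1.48 Å; it is 1.47 Å in the first minimum and 1.47 Å in the second minimum.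

Next comes the cost. Counting starts at the starting minimum, in gas-phase electronic energy, unless noted. The passage costs a 3.6 kcal/mol barrier in electronic energy. A single initial conformer stands behind the barrier. The forecast of 5.5 kcal/mol for the barrier in electronic energy was 1.9 kcal/mol too high. Add the thermal terms and the passage comes to 5.8 kcal/mol as the free energy of activation at 298 K (low modes treated after Grimme). The two ends of the turn compare as follows. The end lies at 0.0 kcal/mol in electronic energy against the start, which counts as level. In free energy at 298 K the end lies at 0.1 kcal/mol against the start. One limit on all this, for your files. Only this passage was computed, not the one that brings C9 past C5.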